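`C[C@@H:7]1[C:5](=O)[CH:4]=[C:3]1c1c(F)c(F)c(F)c(F)c1F`

What does swapping the group on C3 do to this ring opening?

Start with what the two reactions share. Both reactants are built on one four-membered ring that holds a ketone carbonyl, a carbon-carbon double bond and a carbon bearing a methyl group. The first reaction runs `C[C@@H:7]1[C:5](=O)[CH:4]=[C:3]1c1c(F)c(F)c(F)c(F)c1F>>C/[CH:7]=[C:3](/c1c(F)c(F)c(F)c(F)c1F)[CH:4]=[C:5]=O`. C5 carries the oxygen, C3 and C4 share the ring double bond, and C7 carries the methyl group and links C3 to C5. C5-C7 breaks and the ring opens to a chain. C5-C4 rises to a double bond, C3-C7 rises to a double bond, and C4-C3 drops to a single bond. The second reactant, `C[C@@H]1C(=O)C=C1c1ccc(C#N)cc1`, has the same ring and the same reacting atoms.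

The one change is the group on C3: pentafluorophenyl in the first member, with five fluorine atoms on its ring, and 4-cyanophenyl in the second, with a cyano group at the para position. C3 keeps the same neighbours from start to finish, and it stands directly beside C7, which loses its bond to C5.

So what should we ask? How high is the barrier in each member? How long is C5-C7 at each transition state? Where on the path does each transition state stand, and where does each step end?

Energies come first. Barriers are counted from the reactant at its lowest located minimum; unless something else is named they are given in electronic energy, in the gas phase, at ωB97M-V/def2-TZVP//B3LYP-D3(BJ)/def2-SVP. In the calculation, from the pentafluorophenyl member to the 4-cyanophenyl member the barrier in electronic energy above the reactant at its lowest located minimum at ωB97M-V/def2-TZVP//B3LYP-D3(BJ)/def2-SVP in the gas phase goes down by 2.5 kcal/mol, from 33.7 kcal/mol to 31.2 kcal/mol.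

Now put the two transition states side by side. The bond that breaks is C5-C7, and C7, one of its ends, stands beside C3, the carbon bearing the varied group. How long has that bond become? In the optimised structures, C5-C7 at the transition state of the pentafluorophenyl member, 2.13 Å, and that bond at the transition state of the 4-cyanophenyl member, 2.10 Å, are about the same.

Next, where does each saddle point stand on the path? For how far the bonds have changed, bond orders are Wiberg bond orders in the IAO basis, at B3LYP-D3(BJ)/def2-SVP. The transition state of the pentafluorophenyl member is late, while the transition state of the 4-cyanophenyl member is central.

Then comes the end of the path, the open-chain product of each member. For these, the calculation finds that the reaction energy in electronic energy between the reactant and the product, each at its lowest located minimum at ωB97M-V/def2-TZVP//B3LYP-D3(BJ)/def2-SVP in the gas phase for the pentafluorophenyl member, 1.3 kcal/mol, and that for the 4-cyanophenyl member, 0.5 kcal/mol, are about the same.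

At the level of the geometries themselves, the barrier in electronic energy above the reactant at its lowest located minimum at B3LYP-D3(BJ)/def2-SVP in the gas phase for the 4-cyanophenyl member, 28.3 kcal/mol, is lower than that for the pentafluorophenyl member, 30.7 kcal/mol.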